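The bonds to be made and broken are labelled in `COC[N:8]([C:4](C)=[O:2])[Si:3](C)(C)C>>COC/[N:8]=[C:4](\C)[O:2][Si:3](C)(C)C`: Si3-O2 forms and Si3-N8 breaks. As drawn, from left to right, this step is a 1,3-shift of a silyl group from nitrogen to oxygen.

The reactant, `COC[N:8]([C:4](C)=[O:2])[Si:3](C)(C)C`, is an acetamide in which the nitrogen N8 carries three groups: the carbonyl carbon C4, the silicon Si3, and a methoxymethyl group joined through its methylene carbon. Si3 is a silicon of a trimethylsilyl group, so besides N8 it bears three methyl groups. C4 bears a methyl group, is singly bonded to N8 and is double-bonded to O2. O2 is a terminal oxygen, and its one neighbour in the reactant is C4. The atoms N8, C4 and O2 are linked in a row, with Si3 attached at the nitrogen end of that row. Both molecules are neutral as drawn, and neither contains a ring.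

Two further bonds change order along with the exchange at silicon. N8-C4 rises to a double bond. C4-O2 drops to a single bond. The methyl group on C4, the methoxymethyl group on N8 and the three methyl groups on Si3 keep their connections on both sides of the arrow, and the ether oxygen of the methoxymethyl group takes no part in any labelled change.

In the product, `COC/[N:8]=[C:4](\C)[O:2][Si:3](C)(C)C`, the new bonds are Si3-O2 and the double bond N8-C4: O2 now bears Si3 and C4, and N8 now bears the methoxymethyl group and C4 alone.

Barriers from the reactant at its lowest located minimum, in electronic energy, in the gas phase, on geometries optimised at B3LYP-D3(BJ)/def2-SVP. From B3LYP/def2-SVP to B3LYP-D3(BJ)/def2-SVP this step's barrier goes from 17.9 kcal/mol to 19.4 kcal/mol: by +1.5 kcal/mol. The 77 steps of its class computed alike show +1.0 kcal/mol in the median for that change, eight of ten between +0.5 kcal/mol and +1.5 kcal/mol: this step lies at the upper edge of that span. Add the class's median to a barrier at B3LYP/def2-SVP: in eight of ten or more of these steps the sum lay within 0.5 kcal/mol of the barrier at B3LYP-D3(BJ)/def2-SVP; on a next step of the class allow for as much. For this step too the sum came within the allowance: 18.9 kcal/mol, 0.5 kcal/mol from its barrier at B3LYP-D3(BJ)/def2-SVP.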